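The forecaster could see the two drawn molecules, the list of bonds that change, and the method that would be applied; it could see no energy, no length and no bond order. What stands on the page is this: partner A is `C/[N:2]=[N:3]/[NH2:1]`, which bears N1, N2, N3 and H1, and partner B is `[CH2:9]=[CH:6]CN`, which bears C6 and C9. In partner A a chain of three nitrogen atoms runs from the methyl-bearing N2 through N3 to N1, which carries H1. In partner B the carbon-carbon double bond joins C6, which bears the aminomethyl group, to the terminal methylene carbon C9. The product is `[H]/N=N/N(C)C(C)CN`. Reading the labelled reaction `C/[N:2]=[N:3]/[NH2:1].NC[CH:6]=[CH2:9]>>[H]/[N:1]=[N:3]/[N:2](C)[CH:6](CN)[CH3:9]` shows what must happen. C6-N2 forms. C9-H1 forms. N1-H1 breaks. In the drawings the double bond of the nitrogen chain moves from one side of N3 to the other, and the alkene becomes a saturated carbon pair. The atoms N1, N3, N2, C6, C9 and H1 close a ring of six at the transition state.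

From these structures the forecaster reasoned that the step would be a group transfer passing through one cyclic arrangement, with no charged species and no intermediate. It reasoned that the barrier should depend on how the six atoms can be aligned and on how much pi bonding would have to be given up before the new sigma bonds pay back. The forecaster judged that the substituents would give scant help. The methyl group on N2 was thought to be a weak donor that should make N2 the attacking end. The forecaster held that the aminomethyl group would stay out of conjugation with the alkene, so that the alkene should behave as an unactivated one. A neutral transfer onto such an alkene was expected to be costly, yet the forecaster thought that it would stay below the range in which a radical route could compete. For the geometry, the forecaster assumed that the heavy-atom contact C6-N2 would still be long at the saddle point. It reasoned that N1-H1 should be stretched beyond its normal length, with H1 expected to lie roughly midway between N1 and C9. The forecaster concluded that the transition state would be central.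

The geometry comes before any energy. The calculation locates a saddle point with C9-H1 at 1.34 Å and C6-N2 at 2.05 Å and N1-H1 at 1.31 Å at the transition state. For reference, the calculation gives N1-H1 measuring 1.02 Å at the reactant end of the path, and the new bonds end as C6-N2 measuring 1.48 Å at the product end of the path and C9-H1 measuring 1.10 Å. How far each bond has gone is a question for bond orders, and bond orders are Wiberg bond orders in the IAO basis, at B3LYP-D3(BJ)/def2-SVP. By that count C6-N2 has made 47% of its change in bond order at the transition state, C9-H1 has made 46% of its change in bond order, and N1-H1 has made 49% of its change in bond order. The calculation also gives a synchronicity of 0.98 at the transition state, and the path has a single stage.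

The height of the saddle point is the next question, and here a convention is needed: barriers are counted from the complex of the two partners; unless something else is named they are given in electronic energy, in the gas phase, at M06-2X/def2-TZVP//B3LYP-D3(BJ)/def2-SVP. The calculation gives a barrier of 38.6 kcal/mol in electronic energy above the complex of the two partners at M06-2X/def2-TZVP//B3LYP-D3(BJ)/def2-SVP in the gas phase. Across the whole step it finds a reaction energy of -14.7 kcal/mol in electronic energy between the minima at the two ends of the path at M06-2X/def2-TZVP//B3LYP-D3(BJ)/def2-SVP in the gas phase. What it costs to bend each molecule into its shape at the saddle point can be asked separately, and the electronic distortion energy of partner A at B3LYP-D3(BJ)/def2-SVP in the gas phase, 32.8 kcal/mol, is larger than that of partner B, 16.4 kcal/mol. Against this cost the calculation sets an electronic interaction energy of -23.1 kcal/mol between the two distorted partners at the transition state at B3LYP-D3(BJ)/def2-SVP in the gas phase.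

The guesses can now be held against these values, one at a time. On the height: the blind forecast of 34.0 kcal/mol for the barrier in electronic energy above the complex of the two partners at M06-2X/def2-TZVP//B3LYP-D3(BJ)/def2-SVP in the gas phase came out 4.6 kcal/mol too low. On the heavy-atom contact: the blind forecast of 2.05 Å for C6-N2 at the transition state came out exactly right, which counts as a hit. On the bond to the migrating hydrogen: the forecast of 1.28 Å for N1-H1 came out 0.03 Å too short, which counts as a hit. On the place of the saddle point along the path: the blind forecast that the transition state would be central holds: this is a central transition state.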